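Going from left to right in `[CH2:8]=[N+:3]=[N-:5].C[Si](C)(C)C[C:9]#[CH:7]>>C[Si](C)(C)C[C:9]1=[CH:7][N:5]=[N:3][CH2:8]1`, must C8-C9 and N5-C7 both be made, and what has to be broken?

As drawn, from left to right, this step is a 1,3-dipolar cycloaddition of a diazo compound to an alkyne.

Both have to be made: they are the two new bonds of the product. No pair of bonded atoms comes apart entirely; what is lost is multiple bonding. C8-N3 is double in the diazo compound and drops to a single bond in the product. C9-C7 is triple in the alkyne and is a double bond in the product.

The left side holds two molecules. Diazomethane, `[CH2:8]=[N+:3]=[N-:5]`, is a chain of C8, N3 and N5, with two hydrogens on C8, a formal positive charge on N3 and a formal negative charge on N5. The alkyne `[CH:7]#[C:9]C[Si](C)(C)C` is terminal: C7 carries one hydrogen, and C9 carries a methylene group bonded to the silicon of a trimethylsilyl group.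

The right side holds one neutral molecule, `C[Si](C)(C)C[C:9]1=[CH:7][N:5]=[N:3][CH2:8]1`, with a five-membered ring of three carbons and two nitrogens. In that ring, C8 carries its two hydrogens between N3 and C9, C7 carries its hydrogen between N5 and C9, and C9 bears the trimethylsilylmethyl side chain. N3 and N5 carry no hydrogen and no formal charge.

Both levels are run on one set of geometries, from B3LYP-D3(BJ)/def2-SVP; by reaction energy is meant the difference between the separate, relaxed molecules of the two sides; the comparison is of electronic energies in the gas phase. At M06-2X/def2-TZVP this step's reaction energy is -50.9 kcal/mol; at ωB97M-V/def2-TZVP it is -55.4 kcal/mol: a shift of -4.5 kcal/mol. Within the class, over 479 counted steps, the shift has its median at -5.3 kcal/mol; -6.2 kcal/mol to -4.4 kcal/mol holds eight of ten; among those counted, this step lies inside that span. As to a further step of the class, the reaction energy at ωB97M-V/def2-TZVP is estimated as the one at M06-2X/def2-TZVP less 5.3 kcal/mol, allowing 0.9 kcal/mol, that span's farthest reach from its median; such a margin covers the move from one level to the other and says nothing of the error left at the second. On this step: -50.9 kcal/mol less 5.3 kcal/mol gives -56.2 kcal/mol; the value computed at ωB97M-V/def2-TZVP is -55.4 kcal/mol, 0.8 kcal/mol away, inside the margin.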